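The cyanomethyl member: `N#CC[C:6]#[N+:2][CH-:1][C:9]1=[C:5]([CH3:8])CCCC1>>N#CC/[CH:6]=[N:2]/[CH:1]=[C:9]1/CCCC[C:5]1=[CH2:8]`
The ethyl member: `CC[C:6]#[N+:2][CH-:1][C:9]1=[C:5]([CH3:8])CCCC1>>CC/[CH:6]=[N:2]/[CH:1]=[C:9]1/CCCC[C:5]1=[CH2:8]`

As drawn, from left to right, either reaction is a [1,6] shift of hydrogen from a methyl group, cis to the dipole on the far carbon of the vinyl group, to the nitrile carbon of a C-vinyl nitrile ylide, giving a 2-azatriene.

The single change between the two: the group on C6 is cyanomethyl in the cyanomethyl member and ethyl in the ethyl member. Everything else in the drawings is identical. In both, the atom bonded to C6 is a methylene carbon, carrying a cyano group in one member and a methyl group in the other. Each reactant is a neutral ylide: C6 is triple-bonded to N2, N2 has the formal plus charge, and its other neighbour, C1, has the formal minus charge and one hydrogen. Both reactants contain one six-membered carbocycle. C1 hangs on the ring atom C9, which is double-bonded to the ring atom C5, and C5 bears the methyl carbon C8. For both reactions, H8-C8 breaks and H8-C6 forms. C8-C5 rises to a double bond, C5-C9 drops to a single bond, and C9-C1 rises to a double bond. The changed group therefore sits directly on an atom that gains a bond. Each product is neutral: C5 and C9 carry exocyclic double bonds to C8 and C1, C1 is joined to N2, and N2 is double-bonded to C6, which holds the former H8 and the group.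

The geometries come from the gas phase for both media; the zero of both barriers is the reactant at its lowest located minimum; gaps of 1.0 kcal/mol or less are left uncalled; the barriers are given in electronic energy, all of them at B3LYP-D3(BJ)/def2-SVP.

In the gas phase, the cyanomethyl member has a barrier of 15.8 kcal/mol and the ethyl member one of 13.9 kcal/mol; the gap is 1.9 kcal/mol, and the lower barrier is the ethyl member's.

In a conductor-like polarizable continuum model of acetonitrile one finds a barrier of 17.6 kcal/mol for the cyanomethyl member and of 15.0 kcal/mol for the ethyl member, a gap of 2.6 kcal/mol with the ethyl member as the lower.

With the change of medium the cyanomethyl member's barrier moves by +1.8 kcal/mol and the ethyl member's by +1.1 kcal/mol; the ethyl member's barrier less the cyanomethyl member's makes a gap of -1.9 kcal/mol before the change and of -2.6 kcal/mol after, a move of 0.7 kcal/mol.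

Taking the counted pairs of the class together, 123 pairs of 113 reactions, a gap moves by 0.2 kcal/mol in the median where a barrier moves by 1.1 kcal/mol (sizes alone), and by 0.6 kcal/mol or less in eight pairs of ten; 40 of the pairs have a gap that is called in the gas phase: in the conductor-like model of acetonitrile the order is kept in 33 of these, turned round in none and too close to call in 7; this pair is one of those counted.

Turning to a further pair of the class, what the gap is in the gas phase serves as the estimate in the conductor-like model of acetonitrile, and eight of ten stay within 0.6 kcal/mol of that; the barriers themselves move at least twice as far: 1.1 kcal/mol in the median against 0.2 kcal/mol; how true the continuum model is lies outside these numbers.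

Here the gap moves by 0.7 kcal/mol, which is beyond the allowance of 0.6 kcal/mol; and the order stands: the lower barrier is the ethyl member's in the gas phase and in the conductor-like model of acetonitrile.

How often such an estimate holds was counted on some computed cases of the class; for further cases it may hold less often.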